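`C[C:5]#[CH:2].C1CCC([S:3][OH:9])C1>>C/[CH:5]=[CH:2]/[S@:3](C1CCCC1)=[O:9]`

`C[C:5]#[CH:2].CC(C)C[S:3][OH:9]>>CC(C)C[S@:3](/[CH:2]=[CH:5]/C)=[O:9]`

The pair shown is made of two reactions of a single class: from left to right as drawn, a syn addition of a sulfenic acid to an alkyne over five centres, giving the vinyl sulfoxide each time.

Both the cyclopentyl member and the isobutyl member start from the same alkyne on the left-hand side: propyne, with its methyl group on C5 and its terminal hydrogen on C2. The partner on that side is a sulfenic acid, in which S3 carries the oxygen O9, with H9 on O9, and one carbon group. The right-hand side of each member is a single molecule, a vinyl sulfoxide. In both members two bonds form and one breaks: C5-H9 and C2-S3 are new, and O9-H9 is gone. C5-C2 is drawn as a triple bond on the left-hand side and as a double bond on the right-hand side. The sulfur-oxygen bond is drawn single on the left-hand side and double on the right-hand side. The one group that is changed is the carbon group on S3: a cyclopentyl ring in the cyclopentyl member, an isobutyl group in the isobutyl member. It sits directly on S3 on both sides, and S3 is an atom whose bonds change. In the cyclopentyl member S3 is bonded to a carbon of the five-membered ring. In the isobutyl member S3 is bonded to a methylene carbon, and the next carbon along carries two methyl groups.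

For both members the reaction energy is taken between the separate, relaxed molecules of the two sides, right-hand side less left-hand side; lower means further towards the negative; at 1.0 kcal/mol or less apart, two reaction energies are too close to call; the four reaction energies are electronic energies, computed at B3LYP-D3(BJ)/def2-SVP; the same structures, those optimised in the gas phase, are used in both media.

In the gas phase, -27.7 kcal/mol is computed as the reaction energy of the cyclopentyl member, -24.9 kcal/mol as that of the isobutyl member; the difference comes to 2.8 kcal/mol, and the lower value belongs to the cyclopentyl member.

The cyclopentyl member has a reaction energy of -26.5 kcal/mol in a conductor-like polarizable continuum model of acetonitrile, the isobutyl member one of -24.3 kcal/mol; the difference comes to 2.2 kcal/mol, and the lower value belongs to the cyclopentyl member.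

Subtracting the cyclopentyl member's reaction energy from the isobutyl member's gives the energy of a formal exchange: the isobutyl member's reaction forwards, the cyclopentyl member's backwards.

On going from the gas phase to the conductor-like model of acetonitrile the reaction energy of the cyclopentyl member shifts by +1.2 kcal/mol, the one of the isobutyl member by +0.6 kcal/mol; the difference between the two changes by 0.6 kcal/mol, from +2.8 kcal/mol to +2.2 kcal/mol.

In this class, where 217 pairs of 172 reactions are counted, a reaction energy shifts by 0.7 kcal/mol in the median, a difference by 0.5 kcal/mol (sizes only); eight in ten differences change by 0.9 kcal/mol at most; 144 pairs can be ranked in the gas phase, and in the conductor-like model of acetonitrile the ranking is unchanged in 133, reversed in none and lost, as too close, in 11; this pair was itself counted.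

On a further pair from this class, take the difference as it stands in the gas phase and use that value in the conductor-like model of acetonitrile: eight pairs out of ten stay within 0.9 kcal/mol; in 133 of the 144 ranked pairs the lower member stays the same; for a single reaction energy the median shift is 0.7 kcal/mol, above the difference's 0.5 kcal/mol yet under two times that; what is measured is the change of medium, not the error of the continuum model.

In this pair the difference changes by 0.6 kcal/mol, within the rule's 0.9 kcal/mol; the cyclopentyl member stays the lower member, in the gas phase and in the conductor-like model of acetonitrile.

How often such an estimate holds was counted on some computed cases of the class; for further cases it may hold less often.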